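`CC[C:7]#[N+:6][CH2-:2].C[C:1]#[C:4]C(F)(F)F>>CC[C:7]1=[N:6][CH2:2][C:1](C)=[C:4]1C(F)(F)F`

`CC[C:7]#[N+:6][CH2-:2].CC[C:4]#[C:1]C>>CC[C:7]1=[N:6][CH2:2][C:1](C)=[C:4]1CC`

The two reactions drawn here belong to one class: read from left to right, each is a 1,3-dipolar cycloaddition of a nitrile ylide to an alkyne.

Same in both: the nitrile ylide, atom for atom. It has an ethyl group on C7, a carbon-nitrogen triple bond from C7 to N6, and then the methylene end C2, with a positive formal charge on N6 and a negative one on C2. Also the same: one alkyne carbon, C1, carries a methyl group. The other alkyne carbon is C4. In the trifluoromethyl member C4 carries a trifluoromethyl group, and in the ethyl member it carries an ethyl group. That group is the one change between the two reactions, and it sits directly on C4, a reacting atom. C4 gains a bond. Two bonds form in each reaction, C7-C4 and C2-C1, and no bond breaks as drawn. C4-C1, a triple bond in the alkyne, is a double bond in the product. Each product is a five-membered ring with one nitrogen and four carbons. Going round it: C7 keeps its ethyl group and has a carbon-nitrogen double bond to N6, N6 has a single bond to the methylene C2, C2 connects to C1 with its methyl group, C1 has a double bond to C4, and C4, bearing the varied group, connects back to C7.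

Gaps of 1.0 kcal/mol or less are left uncalled; the zero of both barriers is the separated molecules; each structure is the one optimised at B3LYP-D3(BJ)/def2-SVP, whatever the level of its energy; the barriers are given in electronic energy, in the gas phase.

The trifluoromethyl member's barrier stands at 3.1 kcal/mol and the ethyl member's at 11.9 kcal/mol at M06-2X/def2-TZVP; the trifluoromethyl member's is the lower by 8.8 kcal/mol.

For the trifluoromethyl member the barrier at ωB97M-V/def2-TZVP is 3.0 kcal/mol, for the ethyl member it is 11.2 kcal/mol; the gap is 8.2 kcal/mol, and the lower barrier is the trifluoromethyl member's.

The barriers move by -0.1 kcal/mol for the trifluoromethyl member and by -0.7 kcal/mol for the ethyl member between M06-2X/def2-TZVP and ωB97M-V/def2-TZVP: the gap (the ethyl member's barrier less the trifluoromethyl member's) goes from +8.8 kcal/mol to +8.2 kcal/mol and so moves by 0.6 kcal/mol.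

For the 218 pairs counted in this class, which 239 reactions make up, the median size of a barrier's move is 0.4 kcal/mol, that of a gap's move 0.2 kcal/mol; 0.3 kcal/mol or less is the move of eight gaps in ten; where the gap is called at M06-2X/def2-TZVP, in 131 pairs, the order holds at ωB97M-V/def2-TZVP in 126, turns in none and is too close to call in 5; this pair is among those counted.

Where a further pair of the class comes in, the estimate of the gap at ωB97M-V/def2-TZVP is the gap at M06-2X/def2-TZVP, to within 0.3 kcal/mol in eight cases of ten; a barrier by itself moves by 0.4 kcal/mol in the median, at least twice as far as a gap (0.2 kcal/mol); how true either level is lies outside these numbers.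

With 0.6 kcal/mol, the move of this pair's gap lies beyond the allowance of 0.3 kcal/mol; the order of the two holds, with the trifluoromethyl member the lower at M06-2X/def2-TZVP as at ωB97M-V/def2-TZVP.

How often such an estimate holds was counted on some computed cases of the class; for further cases it may hold less often.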